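`Fc1ccc([N:7]=[N+:1]=[N-:8])cc1.N#CC[CH:4]=[CH2:2]`

Let us put the one change on the board: the group on N7. One partner is `[N-:8]=[N+:1]=[N:7]c1ccc(F)cc1`, with the 4-fluorophenyl group on N7, and the other is `[N-:8]=[N+:1]=[N:7]c1c(F)c(F)c(F)c(F)c1F`, with the pentafluorophenyl group in that spot. The ring on N7 carries one fluorine in the 4-fluorophenyl member and five in the pentafluorophenyl member. The other molecule is `C=CCC#N` in both, and nothing else differs.

Drawn out for the 4-fluorophenyl member, the reaction is `Fc1ccc([N:7]=[N+:1]=[N-:8])cc1.N#CC[CH:4]=[CH2:2]>>N#CC[C@H:4]1[N:8]=[N:1][N:7](c2ccc(F)cc2)[CH2:2]1`. Two bonds form, N7-C2 and N8-C4, and a ring of five atoms closes. C2-C4 drops to a single bond, and N7-N1 drops to a single bond. The changed group therefore stands directly on an atom that gains a bond, while N8 sits at the other end of the azide.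

What does the change do to the barrier? What happens to N7-C2, the new bond on the atom that carries the group? And what about N8-C4? Where does each member end up?

We begin with the convention: the level is ωB97M-V/def2-TZVP//B3LYP-D3(BJ)/def2-SVP in the gas phase, the energies are given in electronic energy and a barrier is counted from the separated molecules, unless something else is named. Across the pair, from the 4-fluorophenyl member to the pentafluorophenyl member the barrier in electronic energy above the separated molecules at ωB97M-V/def2-TZVP//B3LYP-D3(BJ)/def2-SVP in the gas phase goes down by 1.9 kcal/mol, from 17.8 kcal/mol to 15.9 kcal/mol.

Now we look at each member's transition state, taking N7-C2 and then N8-C4, and asking how far each has come and how evenly the two change. For this question, the bond orders are of Wiberg's kind, in the IAO basis, at B3LYP-D3(BJ)/def2-SVP. As for the position on the path, the transition state is early in both members. Bond by bond, the two members are about the same in the mean share of their change in bond order that the two forming bonds have made, the share of its change in bond order that N7-C2 has made, the share of its change in bond order that N8-C4 has made and the synchronicity, all at the transition state.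

Now the ends of the two paths, `N#CC[C@@H]1CN(c2ccc(F)cc2)N=N1` and `N#CC[C@@H]1CN(c2c(F)c(F)c(F)c(F)c2F)N=N1`. Between the two sides of each step, the reaction energy in electronic energy between the separate, relaxed molecules of the two sides at ωB97M-V/def2-TZVP//B3LYP-D3(BJ)/def2-SVP in the gas phase for the 4-fluorophenyl member, -31.0 kcal/mol, and that for the pentafluorophenyl member, -30.4 kcal/mol, are about the same.

We write one further pair of barriers on the board: the barrier in electronic energy above the separated molecules at B3LYP-D3(BJ)/def2-SVP in the gas phase for the 4-fluorophenyl member, 11.7 kcal/mol, is higher than that for the pentafluorophenyl member, 9.8 kcal/mol.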